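In `C1CC1[NH2+:9][BH3-:3].C1CC1[N:4]=[CH2:5]>>C1CC1[NH:9][BH2:3].C1CC1[NH:4][CH3:5]` the bonds to be made are H9-N4 and H3-C5, and the bonds to be broken are H9-N9 and B3-H3. As drawn, from left to right, this step is a transfer of two hydrogens from an amine borane to an imine. On the left stands the amine borane `[BH3-:3][NH2+:9]C1CC1`. Its nitrogen N9 carries a cyclopropyl ring, two hydrogens, H9 among them, and a formal positive charge; its boron B3 carries three hydrogens, H3 among them, and a formal negative charge. Beside it stands the imine `[CH2:5]=[N:4]C1CC1`, in which N4 bears a cyclopropyl ring and a double bond to C5, a methylene end with two hydrogens. H9 passes from N9 to N4, and H3 passes from B3 to C5. C5-N4 drops to a single bond. Both products are drawn with no formal charges. In the first product, `[BH2:3][NH:9]C1CC1`, N9 bears a cyclopropyl ring and one hydrogen, and B3 bears two hydrogens. The second product, `[CH3:5][NH:4]C1CC1`, is an amine: N4 bears a cyclopropyl ring, the former H9 and C5, and C5 is a methyl carbon with three hydrogens, the former H3 among them. A reaction energy is the difference between the separate, relaxed molecules of the two sides; the comparison is of electronic energies in the gas phase; the two levels differ in how the energy is computed, not in the structures: the geometries are those of B3LYP-D3(BJ)/def2-SVP. From B3LYP-D3(BJ)/def2-SVP to B3LYP-D3(BJ)/def2-TZVP this step's reaction energy goes from -29.4 kcal/mol to -28.5 kcal/mol: the reaction energy shifts by +0.9 kcal/mol. Among the 127 steps counted for this class, shifts run from +0.5 kcal/mol to +1.8 kcal/mol in eight cases of ten, with a median of +1.1 kcal/mol; this step is among those counted and lies inside that span. On a further step of the class, add 1.1 kcal/mol to its reaction energy at B3LYP-D3(BJ)/def2-SVP to estimate the one at B3LYP-D3(BJ)/def2-TZVP; 0.7 kcal/mol is the margin, that span's farthest reach from its median; that margin is on the change of level alone. On this step: -29.4 kcal/mol plus 1.1 kcal/mol gives -28.3 kcal/mol, where B3LYP-D3(BJ)/def2-TZVP gives -28.5 kcal/mol; the two values lie 0.2 kcal/mol apart, inside the margin.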